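I start with the ring of the reacting atoms at the saddle point: five atoms, in the step `CC[S:3][O:4][CH2:1][C:7]#[C:6]C[Si](C)(C)C>>CC[S@:3](=[O:4])[C:6](C[Si](C)(C)C)=[C:7]=[CH2:1]`. I walk the chain on the left side. S3 carries the ethyl group and is bonded to O4. O4 is bonded to C1, a methylene carbon, and C1 is bonded to C7. C7 is joined to C6 by a triple bond, and C6 carries the trimethylsilylmethyl group. Now the right side. C6-S3 forms and C1-O4 breaks. C7-C1 rises to a double bond. O4-S3 rises to a double bond. C6-C7 is drawn triple on the left and double on the right. As drawn, from left to right, this step is a [2,3]-sigmatropic rearrangement of a propargylic sulfenate to an allenyl sulfoxide.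

That settles the drawing. Now I need energies. How high is the barrier? Where does the product lie against the reactant? What does each level give for these two quantities on the same structures? I fix the structures first: the saddle point and the minima on both sides were optimised at B3LYP-D3(BJ)/def2-SVP, and every other level here is a single point on them. Here the level is B3LYP-D3(BJ)/def2-SVP in the gas phase, energies are told in electronic energy and a barrier is measured from the reactant at its lowest located minimum, save where something else is named.

I begin with the level of the optimisation. The calculation gives a barrier that comes to 24.0 kcal/mol in electronic energy above the reactant at its lowest located minimum at B3LYP-D3(BJ)/def2-SVP in the gas phase. For the product I note a reaction energy of 4.7 kcal/mol in electronic energy between the reactant and the product, each at its lowest located minimum at B3LYP-D3(BJ)/def2-SVP in the gas phase.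

I move on to M06-2X/6-31G(d). I write down a barrier that comes to 32.2 kcal/mol in electronic energy above the reactant at its lowest located minimum at M06-2X/6-31G(d)//B3LYP-D3(BJ)/def2-SVP in the gas phase. Its partner is a reaction energy of 8.8 kcal/mol in electronic energy between the reactant and the product, each at its lowest located minimum at M06-2X/6-31G(d)//B3LYP-D3(BJ)/def2-SVP in the gas phase. From B3LYP-D3(BJ)/def2-SVP to M06-2X/6-31G(d)//B3LYP-D3(BJ)/def2-SVP the barrier, counted from the reactant at its lowest located minimum, rises by 8.2 kcal/mol; both barriers are in electronic energy in the gas phase.

Next in line is M06-2X/def2-TZVP. The same structures now yield a barrier that comes to 28.0 kcal/mol in electronic energy above the reactant at its lowest located minimum at M06-2X/def2-TZVP//B3LYP-D3(BJ)/def2-SVP in the gas phase. For the product I record a reaction energy of 1.1 kcal/mol in electronic energy between the reactant and the product, each at its lowest located minimum at M06-2X/def2-TZVP//B3LYP-D3(BJ)/def2-SVP in the gas phase. From B3LYP-D3(BJ)/def2-SVP to M06-2X/def2-TZVP//B3LYP-D3(BJ)/def2-SVP the barrier, counted from the reactant at its lowest located minimum, rises by 4.0 kcal/mol; both barriers are in electronic energy in the gas phase.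

One level remains, ωB97X-D/def2-TZVP. I take down a barrier that comes to 25.7 kcal/mol in electronic energy above the reactant at its lowest located minimum at ωB97X-D/def2-TZVP//B3LYP-D3(BJ)/def2-SVP in the gas phase. Beside it I set a reaction energy of -2.6 kcal/mol in electronic energy between the reactant and the product, each at its lowest located minimum at ωB97X-D/def2-TZVP//B3LYP-D3(BJ)/def2-SVP in the gas phase. From B3LYP-D3(BJ)/def2-SVP to ωB97X-D/def2-TZVP//B3LYP-D3(BJ)/def2-SVP the barrier, counted from the reactant at its lowest located minimum, rises by 1.7 kcal/mol; both barriers are in electronic energy in the gas phase.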